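`C[C:4](C)=[CH:3][C:2](=O)[CH2:1]N`

The groups at the reacting atoms can be read straight off the drawing: C1 is a methylene carbon carrying an amino group, C2 is a carbonyl carbon, C3 carries one hydrogen, and C4 carries two methyl groups: `C[C:4](C)=[CH:3][C:2](=O)[CH2:1]N>>C[C:4](C)([CH:3]=[C:2]=O)[CH2:1]N`. A class here gathers steps in which the same bonds change; in this step a carbon-carbon bond forms, a carbon-carbon bond breaks, a carbon-carbon single bond becomes a double bond and a carbon-carbon double bond becomes a single bond; its fellow members are steps that start from one molecule, from two public data sets, recomputed here. Membership goes by the changing bonds and by which of them share an atom, not by what else the molecule bears; the largest member has 10 non-hydrogen atoms.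

The reactant is an open chain with a ketone in its middle. The carbonyl carbon C2 stands between C1 and C3, and a carbon-carbon double bond joins C3 to C4. The four reacting atoms make one unbranched run, C1, C2, C3, C4, so C1 and C4 are the two ends of that run, and they share no bond in the reactant. In this step C1-C4 forms and C1-C2 breaks, which moves the methylene carbon with its amino group from C2 across to C4. C4-C3 drops to a single bond and C2-C3 rises to a double bond. At the saddle point the reacting atoms form a ring of four atoms. The product is a ketene: C2 now bears C3 and its oxygen, each by a double bond, and C4 bears two methyl groups, C3 and C1.

In this class one molecule passes through the saddle point; its barriers here are measured from the minimum at the reactant end of the path, at B3LYP-D3(BJ)/def2-SVP, gas phase, on that level's own geometries and harmonic frequencies. A barrier with zero-point energy is the electronic barrier plus the change in the energy that vibrations retain at absolute zero. A correction of -3.3 kcal/mol leads from this step's barrier of 78.2 kcal/mol in electronic energy to 74.9 kcal/mol with zero-point energy. Counted over 812 of the class's steps, the correction has a median of -2.6 kcal/mol; the middle four fifths reach from -3.5 kcal/mol to -1.4 kcal/mol; the step told here lies inside that range. The rule to carry over: electronic barrier less 2.6 kcal/mol gives the barrier with zero-point energy, within 1.2 kcal/mol for at least four in five counted steps. 78.2 kcal/mol less 2.6 kcal/mol leaves 75.6 kcal/mol; computed: 74.9 kcal/mol; the gap, 0.7 kcal/mol, lies inside the margin.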